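The bonds to make and break are read off `N[CH:4]=[CH2:3].N[C:7]1([OH:2])C[CH2:6]1>>N[CH:4]([CH3:3])[CH2:6]C[C:7](N)=[O:2]`: C3-H2 and C4-C6 form, O2-H2 and C6-C7 break. In this step a carbon-carbon bond forms, a carbon-hydrogen bond forms, a carbon-carbon bond breaks, a hydrogen-oxygen bond breaks, a carbon-oxygen single bond becomes a double bond and a carbon-carbon double bond becomes a single bond; the steps of its class, steps that start from two molecules, taken from a public data set and computed anew, all share this pattern of bonds between the same elements. The sorting looks at the changing bonds and at which of them share an atom, at nothing beyond in the molecules; the members hold up to 10 non-hydrogen atoms.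

One molecule, `[CH2:3]=[CH:4]N`, is aminoethene: an amino group and one hydrogen sit on C4, and C3 is a terminal methylene carbon joined to C4 by the double bond. The other, `N[C:7]1([OH:2])C[CH2:6]1`, is a cyclopropane ring made up of C7, C6 and one further methylene carbon. C7 carries an amino group and a hydroxyl group, whose oxygen is O2 and whose hydrogen is H2, and C6 is a ring methylene carbon with two hydrogens. H2 is the one hydrogen that changes partner, from O2 to C3. C6 exchanges C7 for C4 as a bonding partner, and that opens the three-membered ring. C7-O2 rises to a double bond, and C4-C3 drops to a single bond. At the saddle point the reacting atoms H2, O2, C7, C6, C4 and C3 form a ring of six atoms. The product, `[CH3:3][CH:4](N)[CH2:6]C[C:7](N)=[O:2]`, is an open chain: C7 is now the carbon of a primary amide with O2 as its carbonyl oxygen, C3 is a methyl group, and C4 bears the amino group, that methyl group, one hydrogen and C6.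

In this class two molecules meet at the saddle point; its barriers here are measured from the separated molecules, at B3LYP-D3(BJ)/def2-SVP, on that level's own geometries and harmonic frequencies, each gas ideal at 1 atm, 298.15 K. To reach a free energy of activation the electronic barrier is corrected for zero-point energy, for thermal enthalpy and, through minus the temperature times its change, for entropy. A correction of +10.8 kcal/mol leads from this step's barrier of 24.9 kcal/mol in electronic energy to 35.7 kcal/mol in free energy. Taken alone the entropy term amounts to +12.5 kcal/mol; joining two freely moving molecules into one unit at the saddle point trades translation and rotation for vibration. 67 steps counted for the class: a median correction of +9.3 kcal/mol, four in five between +7.6 kcal/mol and +10.8 kcal/mol; this step's correction lies at the upper end of that range. An estimate for a further step of the class: its electronic barrier and 9.3 kcal/mol on top, give or take 1.7 kcal/mol; at least four counted steps in five bear that out. Applied here the rule yields 34.2 kcal/mol, the calculation 35.7 kcal/mol; that leaves 1.5 kcal/mol, which is inside the margin. This step's electronic barrier is better taken from ωB97M-V/def2-TZVP, which on the same geometries gives 34.4 kcal/mol.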